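Bonds to make and break in `C[C:9](C#N)=[N+:1]=[N-:3].C/[N:8]=[CH:5]/CC(F)(F)F>>C[C@@:9]1(C#N)[N:1]=[N:3][N:8](C)[C@@H:5]1CC(F)(F)F`: C9-C5 and N3-N8 are the two to make, and no bond breaks outright. As drawn, from left to right, this step is a 1,3-dipolar cycloaddition of a diazo compound to an imine.

Note to self: start with the diazo partner, `C[C:9](C#N)=[N+:1]=[N-:3]`. Its carbon, C9, carries a methyl group and a cyano group and has no hydrogen. C9 is double-bonded to the central nitrogen, N1, which bears the formal plus charge. N1 is double-bonded in turn to the end nitrogen, N3, which bears the formal minus charge. The other partner, `C/[N:8]=[CH:5]/CC(F)(F)F`, is an imine with its double bond between C5 and N8. N8 carries a methyl group. C5 carries one hydrogen and a methylene group, and that methylene ends in the trifluoromethyl group.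

Now the pairing of the ends. The diazo carbon meets the imine carbon, which gives the new bond C9-C5. The end nitrogen meets the imine nitrogen, which gives the new bond N3-N8. C9-N1 drops to a single bond. C5-N8 drops to a single bond. N1 and N3 are drawn doubly bonded on both sides of the arrow.

The product, `C[N:8]1[N:3]=[N:1][C@@:9](C)(C#N)[C@H:5]1CC(F)(F)F`, is a neutral five-membered ring of C9, N1, N3, N8 and C5. C9 now bears its methyl and cyano groups on a stereocentre, and C5 is a second stereocentre with its hydrogen and the trifluoromethyl-capped methylene. N8 now has three single bonds, to N3, C5 and its methyl group.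

Barriers from the separated molecules, in electronic energy, in the gas phase, on geometries optimised at B3LYP-D3(BJ)/def2-SVP. This step's barrier reads 23.9 kcal/mol at M06-2X/def2-TZVP and 21.7 kcal/mol at ωB97M-V/def2-TZVP, a move by -2.2 kcal/mol. Eight of ten of the 54 steps of its class computed alike show a move between -2.4 kcal/mol and -0.9 kcal/mol, with a median of -1.8 kcal/mol: this step lies inside that span. A next step of this class computed alike: its barrier at M06-2X/def2-TZVP plus the class's median, give or take 0.9 kcal/mol, is what to expect at ωB97M-V/def2-TZVP: it held in eight of ten or more of these steps. For this step the sum is 22.1 kcal/mol and the barrier at ωB97M-V/def2-TZVP 21.7 kcal/mol: 0.4 kcal/mol apart, within the allowance; without the median added the miss is 2.2 kcal/mol; this step is itself among the 54 steps counted.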